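`O=[C:7]=[CH:9]Cl.C1CC([CH:1]=[O:3])C1`

Bonds to make and break: C9-C1 forms, C7-O3 forms, C9-C7 drops to a single bond and C1-O3 drops to a single bond. The whole reaction, for my own reference: `O=[C:7]=[CH:9]Cl.C1CC([CH:1]=[O:3])C1>>O=[C:7]1[C@H:9](Cl)[C@@H:1](C2CCC2)[O:3]1`.

Molecule one is chloroketene, `O=[C:7]=[CH:9]Cl`. C7 is its central carbon, carrying the terminal oxygen through a double bond, with a second double bond running to C9. C9 is the end carbon and bears one chlorine and one hydrogen. That chlorine is the one substituent on this molecule, so remember where it starts: directly on C9.

Molecule two is cyclobutanecarbaldehyde, `C1CC([CH:1]=[O:3])C1`. C1 is the formyl carbon and O3 the formyl oxygen, with a double bond between them. C1 bears one hydrogen and is attached directly to a carbon of the cyclobutane ring. The ring has no other substituent.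

The product is `O=[C:7]1[C@H:9](Cl)[C@@H:1](C2CCC2)[O:3]1`. Its new ring has four members, three carbons and one oxygen, and it is a lactone. Going round that ring by label: C7 is now the carbonyl carbon, still holding its outer oxygen. O3 is the ring oxygen, linking C7 and C1. C1 still has its hydrogen and the cyclobutyl group. C9 still has its chlorine and its hydrogen, and it links C1 back to C7. The cyclobutane ring stays intact, now as a substituent on the lactone. The chlorine and the cyclobutyl group end up on neighbouring ring carbons. C9 and C1 are both drawn as stereocentres, each with a defined configuration.

A card of this reaction's class is counted over 36 reactions that we have computed ourselves, each with a path that joins its two ends; each is, as drawn, a [2+2] cycloaddition of a ketene with a carbonyl compound to a beta-lactone; all of them pair a monosubstituted ketene with an aliphatic aldehyde, and vary in the group on the ketene's end carbon and in the group that bears the formyl group. The level is ωB97M-V/def2-TZVP//B3LYP-D3(BJ)/def2-SVP in the gas phase, the energies are electronic, and a barrier counts from the separated molecules. Eight of ten barriers of the card lie between 11.7 kcal/mol and 22.3 kcal/mol; the median is 17.1 kcal/mol. As an estimate for a member left out, the median of the others has a mean absolute error of 3.3 kcal/mol; for 44% of the members it lies within two kcal/mol. This reaction's own estimate, made without it, is 17.2 kcal/mol. Computed for this reaction itself, the barrier is 15.6 kcal/mol. This barrier lies inside the span in which eight of ten of the card's barriers lie. The estimate missed by 1.6 kcal/mol, too high; that is smaller than the card's mean error of 3.3 kcal/mol. At the saddle point, C9-C1 measures 2.17 Å to 2.48 Å in eight of ten of the card's reactions, 2.29 Å by the card's estimate and 2.45 Å in the calculation; C7-O3 measures 1.66 Å to 1.99 Å in eight of ten of the card's reactions, 1.88 Å by the card's estimate and 1.66 Å in the calculation. The saddle point is early, judged by how far the bond changes have come.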